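Bonds to make and break, reading off `c1coc([C:4](/[CH:5]=[CH:7]/CCC[CH:1]=[CH2:8])=[CH2:3])c1>>c1coc([C:4]2=[CH:5][C@@H:7]3CCC[C@H:1]3[CH2:8][CH2:3]2)c1`: C7-C1 forms and C3-C8 forms. Those are the two new bonds, and no bond breaks outright. C5-C4 rises to a double bond, C7-C5 drops to a single bond, C4-C3 drops to a single bond and C1-C8 drops to a single bond. In the reactant, three methylene groups tie C7 to C1, and C4 carries the furan ring. The four carbons C3, C4, C5 and C7 make up the diene, and C1 and C8 are the alkene at the end of the tether, all in one molecule. As drawn, from left to right, this step is an intramolecular Diels-Alder reaction. The product as drawn has a six-membered ring fused to a five-membered ring, and the furan ring stays attached to the six-membered ring.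

The saddle point for this step has a trans ring fusion. It was optimised, along with the minima on both sides, at B3LYP-D3(BJ)/def2-SVP, and every other level below is a single point on those geometries. Open questions for later me: how high is the barrier at the geometry's own level, what does each single point give for this one saddle point, and how far does each number sit from the geometry's own?

Energies are given in electronic energy at B3LYP-D3(BJ)/def2-SVP in the gas phase, unless something else is named, and a barrier is counted from the reactant at its lowest located minimum. Start with the geometry's own level, where the step has a barrier in electronic energy above the reactant at its lowest located minimum at B3LYP-D3(BJ)/def2-SVP in the gas phase that comes to 20.4 kcal/mol. I take the single points one functional after another, one basis set after another. The first keeps the basis set of the optimisation, and there the step has a barrier in electronic energy above the reactant at its lowest located minimum at PBE0-D3(BJ)/def2-SVP//B3LYP-D3(BJ)/def2-SVP in the gas phase that comes to 18.1 kcal/mol. Same functional, next basis set: the saddle point carries a barrier in electronic energy above the reactant at its lowest located minimum at PBE0-D3(BJ)/def2-TZVP//B3LYP-D3(BJ)/def2-SVP in the gas phase that comes to 20.0 kcal/mol. Then comes a new functional on that same basis set, with a barrier in electronic energy above the reactant at its lowest located minimum at ωB97M-V/def2-TZVP//B3LYP-D3(BJ)/def2-SVP in the gas phase that comes to 26.0 kcal/mol. The last single point brings its own functional and its own basis set, and it assigns the step a barrier in electronic energy above the reactant at its lowest located minimum at ωB97X-D/6-311+G(d,p)//B3LYP-D3(BJ)/def2-SVP in the gas phase that comes to 26.5 kcal/mol.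

Now the other end of the path, reactant against product. The geometry's own level gives the step a -36.5 kcal/mol reaction energy in electronic energy between the separate, relaxed molecules of the two sides at B3LYP-D3(BJ)/def2-SVP in the gas phase. The two single points that share a functional give a -47.2 kcal/mol reaction energy in electronic energy between the separate, relaxed molecules of the two sides at PBE0-D3(BJ)/def2-SVP//B3LYP-D3(BJ)/def2-SVP in the gas phase and a -42.3 kcal/mol reaction energy in electronic energy between the separate, relaxed molecules of the two sides at PBE0-D3(BJ)/def2-TZVP//B3LYP-D3(BJ)/def2-SVP in the gas phase. The remaining two give a -38.8 kcal/mol reaction energy in electronic energy between the separate, relaxed molecules of the two sides at ωB97M-V/def2-TZVP//B3LYP-D3(BJ)/def2-SVP in the gas phase and a -39.3 kcal/mol reaction energy in electronic energy between the separate, relaxed molecules of the two sides at ωB97X-D/6-311+G(d,p)//B3LYP-D3(BJ)/def2-SVP in the gas phase.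

Back to the barrier, with each single point set against the geometry's own number, in the same order. For the opening pair, going from B3LYP-D3(BJ)/def2-SVP to PBE0-D3(BJ)/def2-SVP//B3LYP-D3(BJ)/def2-SVP, in electronic energy in the gas phase, lowers the barrier, counted from the reactant at its lowest located minimum, by 2.3 kcal/mol. With the next basis set, going from B3LYP-D3(BJ)/def2-SVP to PBE0-D3(BJ)/def2-TZVP//B3LYP-D3(BJ)/def2-SVP, in electronic energy in the gas phase, moves the barrier, counted from the reactant at its lowest located minimum, by 0.4 kcal/mol, which counts as about the same. For the new functional, going from B3LYP-D3(BJ)/def2-SVP to ωB97M-V/def2-TZVP//B3LYP-D3(BJ)/def2-SVP, in electronic energy in the gas phase, raises the barrier, counted from the reactant at its lowest located minimum, by 5.6 kcal/mol. And for the last single point, going from B3LYP-D3(BJ)/def2-SVP to ωB97X-D/6-311+G(d,p)//B3LYP-D3(BJ)/def2-SVP, in electronic energy in the gas phase, raises the barrier, counted from the reactant at its lowest located minimum, by 6.2 kcal/mol.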